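Can you walk me through this step and tell me what its barrier comes to in two kinds of calculation?

Take the groups at the reacting atoms in `[H]/N=[CH:7]\[C:8](=C)C.N[NH:4]O>>C=[CH:8]C.[H]/N=[CH:7]\[N:4](N)O`: C8 bears a methyl group and a methylene end, and its neighbour C7 bears one hydrogen and a doubly bonded imine nitrogen. A class here gathers steps in which the same bonds change; in this step a carbon-hydrogen bond forms, a carbon-nitrogen bond forms, a carbon-carbon bond breaks and a hydrogen-nitrogen bond breaks; its fellow members are steps that start from two molecules, from a public data set, recomputed here. The sorting looks at the changing bonds and at which of them share an atom, at nothing beyond in the molecules; the members hold up to 10 non-hydrogen atoms.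

Both molecules are open chains with no formal charges. One is an imine whose carbon, C7, is joined by a single bond to the alkene carbon C8. The other is a chain of two nitrogens and an oxygen: N4 stands in the middle, between an amino group and a hydroxyl group, and also bears H4. The step passes H4 from nitrogen to carbon and gives C7 a new partner: the N4-H4 bond and the C8-C7 bond break, while the C8-H4 bond and the C7-N4 bond form. At the saddle point C7, C8, H4 and N4 form a ring of four atoms. Two molecules come out: propene, in which C8 now bears the former H4, and an imine in which C7 now bears N4 with its amino and hydroxyl groups.

The geometries come from B3LYP-D3(BJ)/def2-SVP; the barriers, electronic energies in the gas phase, count from the separated molecules. At M06-2X/def2-TZVP this step's barrier is 81.3 kcal/mol, at ωB97M-V/def2-TZVP 82.4 kcal/mol: a move by +1.1 kcal/mol. The class's own record, 90 steps computed alike: a median move of +0.6 kcal/mol, eight of ten from +0.1 kcal/mol to +1.1 kcal/mol: this step lies at the upper edge of that span. The barrier at ωB97M-V/def2-TZVP of a next step computed alike is estimated by its barrier at M06-2X/def2-TZVP with the class's median added, give or take 0.5 kcal/mol: it held in eight of ten or more of these steps. With nothing added this step's barriers at M06-2X/def2-TZVP and at ωB97M-V/def2-TZVP lie 1.1 kcal/mol apart; once the median is added the distance is 0.5 kcal/mol (the sum: 81.9 kcal/mol): within the allowance. This step is itself among the 90 steps counted.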